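How high is the barrier for this addition, and does that number stay put when I change the level of theory?

Start with the bonds, as drawn in `COC(=O)[N:4]=[N+:6]=[N-:7].O=C(C(F)(F)F)[C:9]1=[CH:2]CCC1>>COC(=O)[N:4]1[N:6]=[N:7][C@@:9]2(C(=O)C(F)(F)F)CCC[C@@H:2]12`. Two new bonds form, N4-C2 and N7-C9. No bond is lost outright, but N4-N6 drops to a single bond, and C2-C9 drops to a single bond. N4 carries the methoxycarbonyl group, C9 carries the trifluoroacetyl group, and C2 carries a hydrogen. C2 and C9 are neighbours in a carbon ring of five atoms.

As drawn, from left to right, this step is a 1,3-dipolar cycloaddition of an azide to an alkene.

At the saddle point the reacting atoms N4, N6, N7, C9 and C2 form a ring of five atoms. That saddle point and the minima on both sides were optimised at B3LYP-D3(BJ)/def2-SVP, and each other level here is a single point on those geometries. That leaves us with three questions. How high is the saddle point at the level of its own optimisation? What does each single point give for it? And what happens to the reaction energy?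

What follows is electronic energy at B3LYP-D3(BJ)/def2-SVP in the gas phase, with each barrier counted from the separated molecules, wherever nothing else is named. For the saddle point as optimised, the calculation gives a 9.6 kcal/mol barrier above the separated molecules, in electronic energy at B3LYP-D3(BJ)/def2-SVP in the gas phase.

Now keep those structures and recompute the energy. The first single point yields an 18.2 kcal/mol barrier above the separated molecules, in electronic energy at B3LYP/6-31G(d)//B3LYP-D3(BJ)/def2-SVP in the gas phase. The second comes out at a 9.1 kcal/mol barrier above the separated molecules, in electronic energy at B3LYP-D3(BJ)/6-31G(d)//B3LYP-D3(BJ)/def2-SVP in the gas phase. From the third we get a 15.7 kcal/mol barrier above the separated molecules, in electronic energy at ωB97X-D/6-311+G(d,p)//B3LYP-D3(BJ)/def2-SVP in the gas phase. The fourth yields a 19.6 kcal/mol barrier above the separated molecules, in electronic energy at ωB97X-D/def2-TZVP//B3LYP-D3(BJ)/def2-SVP in the gas phase. The fifth gives a 16.6 kcal/mol barrier above the separated molecules, in electronic energy at ωB97M-V/def2-TZVP//B3LYP-D3(BJ)/def2-SVP in the gas phase.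

Now turn to the product side of the path. For the optimised structures, the calculation arrives at a reaction energy that comes to -27.2 kcal/mol between the separate, relaxed molecules of the two sides, in electronic energy at B3LYP-D3(BJ)/def2-SVP in the gas phase. In the same sequence, the first two single points yield a reaction energy that comes to -19.4 kcal/mol between the separate, relaxed molecules of the two sides, in electronic energy at B3LYP/6-31G(d)//B3LYP-D3(BJ)/def2-SVP in the gas phase and a reaction energy that comes to -28.1 kcal/mol between the separate, relaxed molecules of the two sides, in electronic energy at B3LYP-D3(BJ)/6-31G(d)//B3LYP-D3(BJ)/def2-SVP in the gas phase. The third and fourth give a reaction energy that comes to -29.4 kcal/mol between the separate, relaxed molecules of the two sides, in electronic energy at ωB97X-D/6-311+G(d,p)//B3LYP-D3(BJ)/def2-SVP in the gas phase and a reaction energy that comes to -25.6 kcal/mol between the separate, relaxed molecules of the two sides, in electronic energy at ωB97X-D/def2-TZVP//B3LYP-D3(BJ)/def2-SVP in the gas phase. The fifth comes to a reaction energy that comes to -29.4 kcal/mol between the separate, relaxed molecules of the two sides, in electronic energy at ωB97M-V/def2-TZVP//B3LYP-D3(BJ)/def2-SVP in the gas phase.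

Back to your second question: how far does each barrier lie from the one at the level of the optimisation? Take the single points in the same sequence once more. For the first, set against B3LYP-D3(BJ)/def2-SVP, B3LYP/6-31G(d)//B3LYP-D3(BJ)/def2-SVP raises the barrier, counted from the separated molecules, by 8.6 kcal/mol; both barriers are in electronic energy in the gas phase. For the second, set against B3LYP-D3(BJ)/def2-SVP, B3LYP-D3(BJ)/6-31G(d)//B3LYP-D3(BJ)/def2-SVP moves the barrier, counted from the separated molecules, by 0.5 kcal/mol: the two values count as about the same; both barriers are in electronic energy in the gas phase. For the third, set against B3LYP-D3(BJ)/def2-SVP, ωB97X-D/6-311+G(d,p)//B3LYP-D3(BJ)/def2-SVP raises the barrier, counted from the separated molecules, by 6.1 kcal/mol; both barriers are in electronic energy in the gas phase. For the fourth, set against B3LYP-D3(BJ)/def2-SVP, ωB97X-D/def2-TZVP//B3LYP-D3(BJ)/def2-SVP raises the barrier, counted from the separated molecules, by 10.0 kcal/mol; both barriers are in electronic energy in the gas phase. For the fifth, set against B3LYP-D3(BJ)/def2-SVP, ωB97M-V/def2-TZVP//B3LYP-D3(BJ)/def2-SVP raises the barrier, counted from the separated molecules, by 7.0 kcal/mol; both barriers are in electronic energy in the gas phase.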